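Notes to self on what "the barrier" means for this cycloaddition. Start with the drawings. The four-carbon partner is `N#C[C:1]([CH:7]=[CH2:5])=[CH2:2]`: C2, C1, C7 and C5 in a row, with the cyano group on C1. The two-carbon partner is `O=C(C(F)(F)F)[CH:4]=[CH2:9]`: C4 carries the trifluoroacetyl group and C9 is a plain methylene end. The product `N#C[C:1]1=[CH:7][CH2:5][CH2:9][C@H:4](C(=O)C(F)(F)F)[CH2:2]1` is a six-membered ring. Two bonds form, C5-C9 and C2-C4. C5-C7, C1-C2 and C9-C4 each drop to a single bond, while C7-C1 rises to a double bond. The path in question is the exo one, with the enone s-cis.

What would one say with only these drawings? The forecaster reasoned that both partners carry a group that pulls electron density away. It thought that the usual electronic pairing of the two partners is therefore weakened, so the climb should be steeper than for a well-paired couple. The forecaster argued that the trifluoroacetyl group should still ease the climb relative to plain ethylene. For the reaction energy, it reasoned that trading two pi bonds for two sigma bonds should release plenty of energy, and it expected the loss of conjugation in both partners to trim that release.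

Now the energies, convention up front: the level is ωB97M-V/def2-TZVP//B3LYP-D3(BJ)/def2-SVP in the gas phase and the energies are given in electronic energy, unless something else is named; a barrier is counted from the separated molecules. For the saddle point the calculation gives a 15.2 kcal/mol barrier in electronic energy above the separated molecules at ωB97M-V/def2-TZVP//B3LYP-D3(BJ)/def2-SVP in the gas phase. The blind forecast of 17.5 kcal/mol for the barrier in electronic energy above the separated molecules at ωB97M-V/def2-TZVP//B3LYP-D3(BJ)/def2-SVP in the gas phase came out 2.3 kcal/mol too high. The other side of the step comes out with a reaction energy of -48.0 kcal/mol in electronic energy between the separate, relaxed molecules of the two sides at ωB97M-V/def2-TZVP//B3LYP-D3(BJ)/def2-SVP in the gas phase. On the reaction energy: the blind forecast of -38.0 kcal/mol for the reaction energy in electronic energy between the separate, relaxed molecules of the two sides at ωB97M-V/def2-TZVP//B3LYP-D3(BJ)/def2-SVP in the gas phase came out 10.0 kcal/mol too high.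

Next question: from where is the count taken? The two partners can settle into a complex on the way in, and starting there the same saddle point has an 18.2 kcal/mol barrier in electronic energy above the complex of the two partners at ωB97M-V/def2-TZVP//B3LYP-D3(BJ)/def2-SVP in the gas phase. At the level of the geometries, counted from the complex of the two partners the barrier in electronic energy at B3LYP-D3(BJ)/def2-SVP in the gas phase is 5.0 kcal/mol higher than counted from the separated molecules. Keep basis-set superposition in mind: with a double-zeta basis, partners that sit close use each other's basis functions, so the complex and the saddle point both come out a few kcal/mol too low relative to the separated molecules.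

Then the level of theory, same geometries throughout: keeping the structures of the saddle point and of the minima on both sides as B3LYP-D3(BJ)/def2-SVP gave them, the barrier in electronic energy above the separated molecules in the gas phase is 7.4 kcal/mol at B3LYP-D3(BJ)/def2-SVP, 6.5 kcal/mol at B3LYP-D3(BJ)/6-31G(d), 11.4 kcal/mol at B3LYP-D3(BJ)/def2-TZVP, 13.9 kcal/mol at M06-2X/def2-TZVP and 15.2 kcal/mol at ωB97M-V/def2-TZVP. Against the geometry's own level, shift by shift: in electronic energy in the gas phase, the change from B3LYP-D3(BJ)/def2-SVP to B3LYP-D3(BJ)/6-31G(d)//B3LYP-D3(BJ)/def2-SVP moves the barrier, counted from the separated molecules, by 0.9 kcal/mol, which counts as about the same. With the triple-zeta basis and the same functional, in electronic energy in the gas phase, the change from B3LYP-D3(BJ)/def2-SVP to B3LYP-D3(BJ)/def2-TZVP//B3LYP-D3(BJ)/def2-SVP raises the barrier, counted from the separated molecules, by 3.9 kcal/mol. For the other functional that has a shift of its own, in electronic energy in the gas phase, the change from B3LYP-D3(BJ)/def2-SVP to M06-2X/def2-TZVP//B3LYP-D3(BJ)/def2-SVP raises the barrier, counted from the separated molecules, by 6.5 kcal/mol.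

Solvent models go at the end of the page. For toluene, going from the gas phase to a conductor-like polarizable continuum model of toluene at B3LYP-D3(BJ)/def2-SVP, in electronic energy, moves the barrier, counted from the separated molecules, by 0.2 kcal/mol, which counts as about the same, and going from the gas phase to the SMD (solvation model based on density) continuum model of toluene at B3LYP-D3(BJ)/def2-SVP, in electronic energy, moves the barrier, counted from the separated molecules, by 0.6 kcal/mol, which counts as about the same. For acetonitrile, going from the gas phase to a conductor-like polarizable continuum model of acetonitrile at B3LYP-D3(BJ)/def2-SVP, in electronic energy, moves the barrier, counted from the separated molecules, by 0.5 kcal/mol, which counts as about the same. With the second acetonitrile model, going from the gas phase to the SMD (solvation model based on density) continuum model of acetonitrile at B3LYP-D3(BJ)/def2-SVP, in electronic energy, lowers the barrier, counted from the separated molecules, by 1.4 kcal/mol.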